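`CC[N:8]=[N+:2]=[N-:4].CC(C)/[CH:6]=[CH:5]/C`

An ethyl group sits on N8 of the azide, and a methyl group and an isopropyl group sit on C5 and C6 of the alkene, trans across C6-C5: `CC[N:8]=[N+:2]=[N-:4].CC(C)/[CH:6]=[CH:5]/C>>CC[N:8]1[N:2]=[N:4][C@H:5](C)[C@H:6]1C(C)C`. Two bonds form, N8-C6 and N4-C5, and a five-membered ring closes. C6-C5 drops to a single bond and N8-N2 drops to a single bond. As drawn, from left to right, this step is a 1,3-dipolar cycloaddition of an azide to an alkene.

The forecaster reasoned that the two alkyl groups on the alkene would help only a little. It reasoned that no withdrawing group and no ring tension would speed the step. The forecaster expected the two secondary carbons to hinder the approach of the azide, and it expected a barrier to match. The forecaster reasoned that turning two pi bonds into two sigma bonds should release energy. It expected the weak nitrogen-nitrogen double bond in the ring and the eclipsed alkyl groups to temper that gain.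

How high is the saddle point of this step? For the numbers that follow, the level is ωB97M-V/def2-TZVP//B3LYP-D3(BJ)/def2-SVP in the gas phase, the energies are given in electronic energy and a barrier is counted from the separated molecules, unless something else is named. Counted that way, the calculation gives a barrier of 20.7 kcal/mol at ωB97M-V/def2-TZVP//B3LYP-D3(BJ)/def2-SVP in the gas phase, in electronic energy, above the separated molecules. The blind forecast of 23.0 kcal/mol for the barrier in electronic energy above the separated molecules at ωB97M-V/def2-TZVP//B3LYP-D3(BJ)/def2-SVP in the gas phase lies 2.3 kcal/mol over the calculated value.

The azide and the alkene also form a complex, and that minimum offers a second starting point. From there the calculation places a barrier of 24.0 kcal/mol at ωB97M-V/def2-TZVP//B3LYP-D3(BJ)/def2-SVP in the gas phase, in electronic energy, above the complex of the two partners. The distance between the two starting points can also be read on the level of the optimised geometries. Counted from the complex of the two partners the barrier in electronic energy at B3LYP-D3(BJ)/def2-SVP in the gas phase is 4.6 kcal/mol higher than counted from the separated molecules. One caution: in a basis of this size each partner borrows the other's basis functions once the two are close, which lowers the complex and the transition state by a few kcal/mol against the separated molecules (basis-set superposition).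

The next question concerns the level of theory, with the geometries held fixed. The barrier in electronic energy above the separated molecules in the gas phase, always with the saddle point and the minima on both sides as optimised at B3LYP-D3(BJ)/def2-SVP, comes to 14.1 kcal/mol at B3LYP-D3(BJ)/def2-SVP, 22.3 kcal/mol at B3LYP/6-31G(d), 17.9 kcal/mol at ωB97X-D/def2-SVP and 20.7 kcal/mol at ωB97M-V/def2-TZVP. Two of these entries can be set directly against the level of the optimisation. From B3LYP-D3(BJ)/def2-SVP to B3LYP/6-31G(d)//B3LYP-D3(BJ)/def2-SVP the barrier, counted from the separated molecules, rises by 8.2 kcal/mol; both barriers are in electronic energy in the gas phase. From B3LYP-D3(BJ)/def2-SVP to ωB97X-D/def2-SVP//B3LYP-D3(BJ)/def2-SVP the barrier, counted from the separated molecules, rises by 3.8 kcal/mol; both barriers are in electronic energy in the gas phase.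

The step ends in the five-membered ring on the right of the drawing. The calculation finds a -32.5 kcal/mol reaction energy at ωB97M-V/def2-TZVP//B3LYP-D3(BJ)/def2-SVP in the gas phase, in electronic energy, between the separate, relaxed molecules of the two sides. The blind forecast of -26.0 kcal/mol for the reaction energy in electronic energy between the separate, relaxed molecules of the two sides at ωB97M-V/def2-TZVP//B3LYP-D3(BJ)/def2-SVP in the gas phase lies 6.5 kcal/mol over the calculated value. The path shows a -28.7 kcal/mol reaction energy at ωB97M-V/def2-TZVP//B3LYP-D3(BJ)/def2-SVP in the gas phase, in electronic energy, between the minima at the two ends of the path. The same path carries a -24.5 kcal/mol reaction energy at B3LYP-D3(BJ)/def2-SVP in the gas phase, in electronic energy, between the minima at the two ends of the path.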